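The bonds to make and break can be read by their atom labels off the drawn reaction: `C[C:10](=[O:1])[CH:6]=[C:7]=[O:9].Br[C:8]#[CH:2]>>C[c:10]1[o:1][c:8](Br)[cH:2][c:7](=[O:9])[cH:6]1`. As drawn, from left to right, this step is a [4+2] cycloaddition of an alpha-oxoketene with an alkyne to a 4H-pyran-4-one.

Two bonds have to be made, O1-C8 and C7-C2. No bond on the left is cut outright; everything else on the list of changes is a change of bond order. As a synthetic chemist, I want to know what each partner brings to those two new bonds, so I start with the atoms.

The ketene partner is a chain of four carbons. A methyl group sits on C10, the ketone carbon, and C10 carries O1 through a double bond. C10 is joined to C6, which bears one hydrogen. C6 is doubly bonded to C7, the ketene carbon, and C7 is doubly bonded to O9. The alkyne partner is even plainer: C8 and C2 share a triple bond, C8 bears the bromine and C2 bears a hydrogen.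

Now the atoms can be paired up. The ketone oxygen O1 reaches C8, the bromine-bearing end of the alkyne, and O1-C8 is a new bond. The ketene carbon C7 reaches C2, the hydrogen-bearing end, and C7-C2 is a new bond. Those two links close a ring of six atoms, running O1, C10, C6, C7, C2, C8.

Inside that ring the bonds have to be rewritten. O1-C10 drops to a single bond. C10-C6 rises to a double bond. C6-C7 drops to a single bond. C8-C2 goes from a triple bond to a double bond. C7-O9 is drawn double on both sides of the arrow, as the ketene carbonyl on the left and as the ring ketone on the right.

The groups stay where they were. In the product, the ring oxygen O1 has C10 with its methyl group on one side and C8 with its bromine on the other. C6 and C2 each keep their hydrogen, and they flank C7, which holds O9.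

Energies are electronic, at B3LYP-D3(BJ)/def2-SVP in the gas phase, counted from the complex of the two partners; how far a bond has come means the share made of its change in Wiberg bond order between the path's two ends. 19.5 kcal/mol is the barrier, -63.0 kcal/mol the reaction energy. The saddle point in numbers: O1-C8 2.26 Å (bond order 0.15) and C7-C2 2.09 Å (bond order 0.32). At the saddle point the two forming bonds have come 22% of their way on the mean; its class, 244 steps computed alike, has a median of 24%, with eight of ten from 15% to 27%: this step lies inside that span. Cut in two at their median reaction energy, -58.4 kcal/mol, these steps part so: the more downhill half has its saddle points at a median of 23%, the other half at 25%: in this class the bonds have come less far at the saddle points of the more downhill steps; this step is of the more downhill half. Three classes computed alike, in the order of their median reaction energies, each with that median and with the median of how far the bonds have come at its saddle points: this step's own class, 244 steps: -58.4 kcal/mol, 24%; 118 steps of the kind a six-electron ring closure of a dienylketene to a cyclohexa-2,4-dienone: -28.6 kcal/mol, 27%; 146 steps of the kind a 1,3-silyl shift of an allylsilane: +4.1 kcal/mol, 51%. Of every 100 steps of this step's class 0 have the bond in O1-C8's place further along at the saddle point, 67 the one in C7-C2's place, and in 33 the two are level or no call can be made; in this step C7-C2 is the further along. Within 9 points of the median of this step's class: there lie eight of ten or more of its steps, and so much a next step of the class has to allow for; less far the more downhill that next step is.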